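`C=[C:6](C)[O:5][CH2:9][NH2:3]`

Three bonds have to be dealt with in this step. C6-N3 forms, C6-O5 breaks, and C9-N3 breaks. The bond C9-O5, single in the starting material, rises to a double bond and ends as the carbonyl of the aldehyde. Written out, the change is `C=[C:6](C)[O:5][CH2:9][NH2:3]>>[O:5]=[CH2:9].C=[C:6](C)[NH2:3]`.

The starting material `C=[C:6](C)[O:5][CH2:9][NH2:3]` carries an amino group on a methylene carbon, C9, and that carbon hangs through the oxygen O5 on the substituted alkene carbon C6. The nitrogen N3 leaves C9 and attaches to C6, the oxygen O5 leaves C6 and stays with C9. What comes out is `[CH2:9]=[O:5]` and the enamine `C=[C:6](C)[NH2:3]`. The atoms C6, O5, C9 and N3 do all the work, and at the saddle point the reacting atoms form a ring of four atoms. The alkene and the methyl group on C6 are drawn unchanged on both sides.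

For somebody who wants to use such a result, two things are open. How high is the barrier for this exchange? And how much does the answer depend on the level chosen for the energy? The saddle point and the minima on both sides of it were optimised at B3LYP-D3(BJ)/def2-SVP, and each further level is an energy evaluation on those structures.

A word on conventions comes before any number: barriers are counted from the minimum at the reactant end of the path; unless something else is named they are given in electronic energy, in the gas phase, at B3LYP-D3(BJ)/def2-SVP. For the exchange at C6 the geometry's own level arrives at a barrier in electronic energy above the minimum at the reactant end of the path at B3LYP-D3(BJ)/def2-SVP in the gas phase that comes to 59.5 kcal/mol. Next stands a barrier in electronic energy above the minimum at the reactant end of the path at B3LYP/def2-SVP//B3LYP-D3(BJ)/def2-SVP in the gas phase that comes to 60.2 kcal/mol. Then comes a barrier in electronic energy above the minimum at the reactant end of the path at M06-2X/def2-TZVP//B3LYP-D3(BJ)/def2-SVP in the gas phase that comes to 60.7 kcal/mol. The fourth evaluation yields a barrier in electronic energy above the minimum at the reactant end of the path at ωB97M-V/def2-TZVP//B3LYP-D3(BJ)/def2-SVP in the gas phase that comes to 58.3 kcal/mol.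

The reaction energy is the other quantity a chemist asks for. The optimisation level has a 6.2 kcal/mol reaction energy in electronic energy between the minima at the two ends of the path at B3LYP-D3(BJ)/def2-SVP in the gas phase. Beside it stands a 6.1 kcal/mol reaction energy in electronic energy between the minima at the two ends of the path at B3LYP/def2-SVP//B3LYP-D3(BJ)/def2-SVP in the gas phase. The third entry is a 9.3 kcal/mol reaction energy in electronic energy between the minima at the two ends of the path at M06-2X/def2-TZVP//B3LYP-D3(BJ)/def2-SVP in the gas phase, and the fourth is a 7.5 kcal/mol reaction energy in electronic energy between the minima at the two ends of the path at ωB97M-V/def2-TZVP//B3LYP-D3(BJ)/def2-SVP in the gas phase.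

Now the shifts against the geometry's own level, in the same order. In electronic energy in the gas phase, the change from B3LYP-D3(BJ)/def2-SVP to B3LYP/def2-SVP//B3LYP-D3(BJ)/def2-SVP moves the barrier, counted from the minimum at the reactant end of the path, by 0.8 kcal/mol, which counts as about the same. In electronic energy in the gas phase, the change from B3LYP-D3(BJ)/def2-SVP to M06-2X/def2-TZVP//B3LYP-D3(BJ)/def2-SVP raises the barrier, counted from the minimum at the reactant end of the path, by 1.2 kcal/mol. In electronic energy in the gas phase, the change from B3LYP-D3(BJ)/def2-SVP to ωB97M-V/def2-TZVP//B3LYP-D3(BJ)/def2-SVP lowers the barrier, counted from the minimum at the reactant end of the path, by 1.1 kcal/mol.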